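`CC(=O)O[C:5]1=[CH:4][C:6](=O)[C@H:2]1F`

Two groups on the ring stand out: an acetoxy group on the alkene carbon C5, and a fluorine on the neighbouring carbon C2, which also joins the carbonyl carbon C6. The reaction as drawn is `CC(=O)O[C:5]1=[CH:4][C:6](=O)[C@H:2]1F>>CC(=O)O/[C:5]([CH:4]=[C:6]=O)=[CH:2]\F`. The step drawn here, read from left to right, is an electrocyclic ring opening of a cyclobutenone to a vinylketene. The reactant is a ring of four carbons, running C5, C4, C6 and C2 round the ring. C5 and C4 share the ring double bond. C5 carries the acetoxy group through its single-bonded oxygen, and the carbonyl and methyl of that group stand outside the ring and have no bond that changes as drawn. C4 carries one hydrogen. C6 is the ketone carbon, with its oxygen double-bonded. C2 is the one saturated ring carbon: it bears one hydrogen and the fluorine, and it is drawn as a stereocentre with a defined configuration. One ring bond is lost: C6-C2 breaks, and the ring is open. C6-C4 rises to a double bond. C5-C2 rises to a double bond. C4-C5 drops to a single bond. New in the product is a ketene end, with C4 double-bonded to C6 and C6 still holding its oxygen, and a fluoroalkene end, where C2 bears its hydrogen and fluorine beside the new double bond to C5 and is a stereocentre no more. As drawn, the fluorine on C2 stands on the same side of that double bond as the acetoxy oxygen on C5. C5 keeps the acetoxy group and now links the two ends. Counted from the reactant at its lowest located minimum: electronic energies, gas phase, geometries from B3LYP-D3(BJ)/def2-SVP throughout. At M06-2X/def2-TZVP this step's barrier is 25.3 kcal/mol, at ωB97M-V/def2-TZVP 25.9 kcal/mol: a move by +0.6 kcal/mol. Its class, 578 steps computed alike, has a median of +0.8 kcal/mol for that change, with eight of ten from +0.4 kcal/mol to +1.2 kcal/mol: this step lies inside that span. The barrier at M06-2X/def2-TZVP with the class's median added came within 0.4 kcal/mol of the barrier at ωB97M-V/def2-TZVP in eight of ten or more of these steps: allow for as much on a next step of the class. Tried on this step: 26.1 kcal/mol expected, 25.9 kcal/mol found at ωB97M-V/def2-TZVP: off by 0.2 kcal/mol, inside the allowance.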